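`C/[CH:9]=[CH:1]\N.C[NH:4][CH:2]=O`

Notes to self on the four-atom ring. At the saddle point the reacting atoms C1, C9, N4 and C2 form a ring of four atoms, and every bond that changes lies in it. The partners are `C/[CH:9]=[CH:1]\N` and `C[NH:4][CH:2]=O`, and the product is `C[C@H:9]([C@H:1](N)[CH:2]=O)[NH:4]C`.

Reading the drawn structures: C1 and C9 are the two alkene carbons, C1 bearing the amino group and C9 the methyl group. N4 and C2 are the nitrogen and the carbonyl carbon of the formamide. C2-C1 forms, N4-C9 forms, N4-C2 breaks. C1-C9 drops to a single bond. In effect the amide bond is opened and its two ends are placed on the two alkene carbons: the formyl group lands on C1, the methylamino group on C9. Both carbons are stereocentres in the product.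

The saddle point and the minima on both sides were optimised at B3LYP-D3(BJ)/def2-SVP in the gas phase; every other level is a single point on those structures. Open questions for later: how high is the barrier at the geometry's own level? What does each of the other levels give for it? What does the dispersion term do to it?

Convention, before any energy: barriers are counted from the separated molecules; unless something else is named they are given in electronic energy, in the gas phase, at B3LYP-D3(BJ)/def2-SVP.

At the geometry's own level the climb comes out as a 52.2 kcal/mol barrier in electronic energy above the separated molecules at B3LYP-D3(BJ)/def2-SVP in the gas phase. With the dispersion term left off, the calculation has a 59.6 kcal/mol barrier in electronic energy above the separated molecules at B3LYP/def2-SVP//B3LYP-D3(BJ)/def2-SVP in the gas phase. Next functional, with the triple-zeta basis set: a 55.5 kcal/mol barrier in electronic energy above the separated molecules at M06-2X/def2-TZVP//B3LYP-D3(BJ)/def2-SVP in the gas phase. The remaining level yields a 54.7 kcal/mol barrier in electronic energy above the separated molecules at ωB97M-V/def2-TZVP//B3LYP-D3(BJ)/def2-SVP in the gas phase.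

Now the shifts against the geometry's own level, same order. On the dispersion term, at B3LYP-D3(BJ)/def2-SVP, in electronic energy, the D3(BJ) dispersion term lowers the barrier, counted from the separated molecules, by 7.4 kcal/mol. Then, going from B3LYP-D3(BJ)/def2-SVP to M06-2X/def2-TZVP//B3LYP-D3(BJ)/def2-SVP, in electronic energy in the gas phase, raises the barrier, counted from the separated molecules, by 3.3 kcal/mol. Finally, going from B3LYP-D3(BJ)/def2-SVP to ωB97M-V/def2-TZVP//B3LYP-D3(BJ)/def2-SVP, in electronic energy in the gas phase, raises the barrier, counted from the separated molecules, by 2.5 kcal/mol.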